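Here is the step for today, and for now you get the structures and nothing else: `CC(=O)c1ccc(C[S:6]C)cc1.[CH3:8][Br:1]>>CC(=O)c1ccc(C[S@+:6](C)[CH3:8])cc1.[Br-:1]`. At first sight the forecaster thought that the sulfur would attack the methyl carbon and that the bromine would leave as bromide. As drawn, from left to right, this step is a bimolecular alkylation of a sulfide by an alkyl halide to a sulfonium salt. Partner A is `C[S:6]Cc1ccc(C(C)=O)cc1`, which bears S6, and partner B is `[CH3:8][Br:1]`, which bears Br1 and C8.

Read the drawing with me. S6 is bonded to a methyl group and to a methylene, that methylene hangs on a benzene ring, and the ring carries an acetyl group para to it. C8 bears three hydrogens and Br1. Two bonds change: S6-C8 forms and C8-Br1 breaks.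

How high would you put the barrier from that alone? The forecaster judged sulfur a decent nucleophile toward a soft methyl carbon. It reasoned that sulfur should be weaker than an amine of comparable size. The acetyl group should reach sulfur through the saturated methylene alone, and its pull should raise the barrier by a small amount. Bromide should be a good leaving group, and the methyl carbon should add no penalty of its own. The forecaster assumed that bringing two molecules together would add to the cost of the climb. From all this the forecaster inferred a barrier somewhat above that of the corresponding amine reaction.

And the transition state? The forecaster pictured the carbon-bromine bond stretched and the sulfur-carbon bond partly made. It reasoned that the geometry should be roughly symmetric in bond order. Sulfur was thought to be a moderate nucleophile, so the saddle point should lie near the middle of the path. The forecaster concluded that the transition state would be central.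

Now to the calculation. What kind of path does it find? The path runs in one stage, and the saddle point carries a single imaginary frequency of 440i cm-1. What moves along that mode? S6-C8 makes up 54% of the stretching of the two forming and breaking bonds in the imaginary mode, and C8-Br1 makes up 46% of the stretching of the two forming and breaking bonds in the imaginary mode.

Take the breaking bond: the path opens with C8-Br1 measuring 1.97 Å at the reactant end of the path, and the saddle point has C8-Br1 measuring 2.45 Å at the transition state. The forecast of 2.45 Å for C8-Br1 was exactly right, which counts as a hit. Move to the forming bond: the path ends on S6-C8 measuring 1.81 Å at the product end of the path, and the saddle point has S6-C8 measuring 2.43 Å at the transition state. The forecast of 2.35 Å for S6-C8 was 0.08 Å too short, which counts as a hit.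

Which orbitals face each other? The computed frontier levels include the HOMO of partner A at -6.4 eV at B3LYP-D3(BJ)/ma-def2-SVP (with p functions on hydrogen) and the LUMO of partner B at -0.6 eV at B3LYP-D3(BJ)/ma-def2-SVP (with p functions on hydrogen). The gap from the HOMO of partner A to the LUMO of partner B at B3LYP-D3(BJ)/ma-def2-SVP (with p functions on hydrogen), 5.8 eV, and the gap from the HOMO of partner B to the LUMO of partner A at B3LYP-D3(BJ)/ma-def2-SVP (with p functions on hydrogen), 5.8 eV, are about the same.

Next, follow the electrons. In what comes now, by bond order is meant the Wiberg bond order in the IAO basis, by charge the IAO charge, at B3LYP-D3(BJ)/ma-def2-SVP (with p functions on hydrogen). The sulfur end shows 0.05 e on S6 at the reactant end of the path and 0.30 e on S6 at the transition state. The bromine end shows -0.12 e on Br1 at the reactant end of the path and -0.60 e on Br1 at the transition state. Counted by molecule, partner A has given up 0.34 e of charge at the transition state, and partner B has taken up 0.34 e of charge at the transition state.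

How far have the bonds come at the saddle point? The optimised structure has an S6-C8 bond order of 0.41 at the transition state and a C8-Br1 bond order of 0.50. Put against the full change, S6-C8 has covered 41% of the way to its product bond order, and C8-Br1 has covered 50% of the way to its product bond order. On average the two forming and breaking bonds stand at 45% of their change in bond order. The blind forecast that the transition state would be central holds: the saddle point is central.

Now the energies, and a word on how they are counted: energies are given in free energy (harmonic, 1 atm) at M06-2X/def2-TZVP//B3LYP-D3(BJ)/ma-def2-SVP (with p functions on hydrogen) in a conductor-like polarizable continuum model of acetonitrile, unless something else is named, and a barrier is counted from the separated molecules; the geometries were optimised in that medium too. Across the whole step the calculation has a reaction energy of -1.2 kcal/mol in free energy (harmonic, 1 atm) between the separate, relaxed molecules of the two sides at M06-2X/def2-TZVP//B3LYP-D3(BJ)/ma-def2-SVP (with p functions on hydrogen) in a conductor-like polarizable continuum model of acetonitrile. What does the continuum do to the climb? Going from the gas phase to a conductor-like polarizable continuum model of acetonitrile at B3LYP-D3(BJ)/ma-def2-SVP (with p functions on hydrogen), both on the geometries optimised in a conductor-like polarizable continuum model of acetonitrile, in electronic energy, lowers the barrier, counted from the separated molecules, by 9.9 kcal/mol.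

Last comes the height itself. The barrier in free energy (harmonic, 1 atm) above the separated molecules in a conductor-like polarizable continuum model of acetonitrile, always with the saddle point and the minima on both sides as optimised at B3LYP-D3(BJ)/ma-def2-SVP (with p functions on hydrogen), comes to 21.0 kcal/mol at B3LYP-D3(BJ)/ma-def2-SVP (with p functions on hydrogen), 23.4 kcal/mol at PBE0-D3(BJ)/def2-TZVP, 27.2 kcal/mol at ωB97M-V/def2-TZVP, 27.6 kcal/mol at ωB97X-D/def2-TZVP and 26.6 kcal/mol at M06-2X/def2-TZVP. The blind forecast of 25.0 kcal/mol for the barrier in free energy (harmonic, 1 atm) above the separated molecules at M06-2X/def2-TZVP//B3LYP-D3(BJ)/ma-def2-SVP (with p functions on hydrogen) in a conductor-like polarizable continuum model of acetonitrile was 1.6 kcal/mol too low, which counts as a hit.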